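`CC[S+:5]([CH2:4][CH3:7])[CH-:9]c1c(F)c(F)c(F)c(F)c1F>>[CH2:7]=[CH2:4].CC[S:5][CH2:9]c1c(F)c(F)c(F)c(F)c1F`

`CC[S+:5]([CH2:4][CH3:7])[CH-:9]c1ccncc1>>[CH2:7]=[CH2:4].CC[S:5][CH2:9]c1ccncc1`

Each of the two reactions drawn here, read from left to right, is an alpha',beta elimination of a free sulfonium ylide over five centres, the ylide carbon taking the beta hydrogen, giving an alkene and a sulfide.

One group is swapped between these two drawings, and it sits on C9. The pentafluorophenyl member has a benzene ring with five fluorines there; the 4-pyridyl member has a six-membered ring containing one nitrogen, attached through the carbon across the ring from that nitrogen. Everything else in the two starting molecules is identical.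

Each starting molecule is a neutral ylide. S5 carries a formal plus charge, and C9, bonded directly to it, carries a formal minus charge and one hydrogen as well as the ring. S5 also holds two ethyl groups. One of them stays untouched throughout. The other is the working part of the molecule: its C4 is bonded to S5, and its methyl carbon C7 carries H7.

The bond changes are the same in both members. H7-C9 forms, H7-C7 breaks and C4-S5 breaks, while C7-C4 rises to a double bond. The changed group therefore stands directly on an atom that gains a bond, namely C9, the carbon that picks up H7.

Two products come away in each case. C4 and C7 leave as ethene. The other product is a neutral sulfide: S5 keeps the untouched ethyl group and stays attached to C9, now a methylene carbon bearing the former H7 and the ring.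

The numbers compared are electronic energies at B3LYP-D3(BJ)/def2-SVP; either member's barrier starts from the reactant at its lowest located minimum; both media use one set of geometries, optimised in the gas phase; two barriers that lie 1.0 kcal/mol or less apart count as too close to call.

For the pentafluorophenyl member the barrier in the gas phase is 13.8 kcal/mol, for the 4-pyridyl member it is 15.3 kcal/mol: the two lie 1.5 kcal/mol apart, and the pentafluorophenyl member has the lower barrier.

The barriers in a conductor-like polarizable continuum model of acetonitrile are 16.7 kcal/mol for the pentafluorophenyl member and 19.0 kcal/mol for the 4-pyridyl member; between the two lies a gap of 2.3 kcal/mol, the pentafluorophenyl member being the lower.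

The change from the gas phase to the conductor-like model of acetonitrile moves the pentafluorophenyl member's barrier by +2.9 kcal/mol and the 4-pyridyl member's by +3.7 kcal/mol; with its sign, as the 4-pyridyl member's barrier less the pentafluorophenyl member's, the gap reads +1.5 kcal/mol and then +2.3 kcal/mol: a move of 0.8 kcal/mol.

For the 51 pairs counted in this class, which 49 reactions make up, a single barrier moves by a median of 1.2 kcal/mol, the gap of a pair by a median of 0.3 kcal/mol, signs left aside; eight of ten gaps stay within 1.0 kcal/mol; of the 17 pairs with a called gap in the gas phase the order is the same in the conductor-like model of acetonitrile for 14, the other way round for none and too close to call for 3; this pair is one of those counted.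

Turning to a further pair of the class, take the gap in the gas phase as the estimate of the gap in the conductor-like model of acetonitrile, usually to within 1.0 kcal/mol; a single barrier is another matter: its median move, 1.2 kcal/mol, is at least twice the gap's, 0.3 kcal/mol; these numbers are on the change of medium alone, not on how true the continuum model is.

For this pair the gap's move is 0.8 kcal/mol: within the 1.0 kcal/mol that covers eight cases of ten; and the order stands: the lower barrier is the pentafluorophenyl member's in the gas phase and in the conductor-like model of acetonitrile.

How often such an estimate holds was counted on some computed cases of the class; for further cases it may hold less often.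

B3LYP-D3(BJ)/def2-SVP puts the gas-phase barriers too low: on the same geometries ωB97M-V/def2-TZVP gives 23.1 kcal/mol for the pentafluorophenyl member and 25.1 kcal/mol for the 4-pyridyl member.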